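Start with what is drawn. One partner, `[CH2:8]=[N+:9](C)[N-:2]C(C)=O`, has a methylene end C8 double-bonded to the positively charged N9, which also carries a methyl group. Next to N9 sits the negatively charged N2, and N2 bears an acetyl group. The other partner, `[CH2:4]=[C:7](C)OC`, is an alkene with an unsubstituted methylene end C4, while C7 carries both a methyl and a methoxy group. In the product `CO[C@:7]1(C)[CH2:8][N:9](C)[N:2](C(C)=O)[CH2:4]1` the bonds C8-C7 and N2-C4 are new bonds. The product ring has five members, and C7 ends up bonded to four non-hydrogen atoms.

How high is the climb? The forecaster reasoned that the acetyl group spreads the negative charge of N2 into the carbonyl. It reasoned that the methoxy group pushes electron density toward C4. The forecaster thought that building the fully substituted carbon at C7 should cost energy on the way up, and that the dipole would give up its conjugation with the acetyl group. The forecaster concluded that the barrier should sit toward the top of the usual range for this reaction type. For the overall energy, the forecaster argued that trading two pi bonds for two sigma bonds in a saturated ring should release energy strongly, and it thought that the lost charge delocalisation and the new quaternary centre would temper this.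

To fix the terms for what comes next, the level is ωB97M-V/def2-TZVP//B3LYP-D3(BJ)/def2-SVP in the gas phase and the energies are given in electronic energy, unless something else is named; a barrier is counted from the separated molecules. The endo saddle point comes out with a barrier of 21.0 kcal/mol in electronic energy above the separated molecules at ωB97M-V/def2-TZVP//B3LYP-D3(BJ)/def2-SVP in the gas phase. Endo and exo go by the alkene's methyl group here, and not by its ether group. On the height of the climb, the blind forecast of 17.0 kcal/mol for the barrier in electronic energy above the separated molecules at ωB97M-V/def2-TZVP//B3LYP-D3(BJ)/def2-SVP in the gas phase came out 4.0 kcal/mol too low. The blind forecast of -32.0 kcal/mol for the reaction energy in electronic energy between the separate, relaxed molecules of the two sides at ωB97M-V/def2-TZVP//B3LYP-D3(BJ)/def2-SVP in the gas phase came out 10.8 kcal/mol too high.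

That figure is the bare electronic one, and other kinds of energy can be quoted for the same saddle point. Zero-point energy is the vibrational energy that a molecule keeps even in its lowest vibrational state. With this term included, going from electronic energy to electronic energy with zero-point energy at B3LYP-D3(BJ)/def2-SVP in the gas phase raises the barrier, counted from the separated molecules, by 1.1 kcal/mol. Going from electronic energy to enthalpy at B3LYP-D3(BJ)/def2-SVP in the gas phase moves the barrier, counted from the separated molecules, by 0.5 kcal/mol, which counts as about the same. Then comes the free energy: going from electronic energy to free energy (harmonic, 1 atm) at B3LYP-D3(BJ)/def2-SVP in the gas phase raises the barrier, counted from the separated molecules, by 14.6 kcal/mol. With the low modes handled differently, going from electronic energy to free energy (low modes after Grimme, 1 atm) at B3LYP-D3(BJ)/def2-SVP in the gas phase raises the barrier, counted from the separated molecules, by 14.9 kcal/mol. At the other standard state the calculation arrives at a barrier of 34.0 kcal/mol in free energy (low modes after Grimme, 1 M) above the separated molecules at ωB97M-V/def2-TZVP//B3LYP-D3(BJ)/def2-SVP in the gas phase.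

The method can be varied as well: with the saddle point and the minima on both sides kept as optimised at B3LYP-D3(BJ)/def2-SVP, the barrier in electronic energy above the separated molecules in the gas phase comes to 14.7 kcal/mol at B3LYP-D3(BJ)/def2-SVP, 13.8 kcal/mol at PBE0-D3(BJ)/def2-SVP, 17.6 kcal/mol at PBE0-D3(BJ)/def2-TZVP and 21.0 kcal/mol at ωB97M-V/def2-TZVP. Against the geometry's own method, in electronic energy in the gas phase, the change from B3LYP-D3(BJ)/def2-SVP to PBE0-D3(BJ)/def2-SVP//B3LYP-D3(BJ)/def2-SVP moves the barrier, counted from the separated molecules, by 1.0 kcal/mol, which counts as about the same. With the other basis set, in electronic energy in the gas phase, the change from B3LYP-D3(BJ)/def2-SVP to PBE0-D3(BJ)/def2-TZVP//B3LYP-D3(BJ)/def2-SVP raises the barrier, counted from the separated molecules, by 2.9 kcal/mol.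

The surroundings remain. For the first continuum, going from the gas phase to a conductor-like polarizable continuum model of toluene at B3LYP-D3(BJ)/def2-SVP, in electronic energy, raises the barrier, counted from the separated molecules, by 1.3 kcal/mol. For the second, going from the gas phase to a conductor-like polarizable continuum model of acetonitrile at B3LYP-D3(BJ)/def2-SVP, in electronic energy, raises the barrier, counted from the separated molecules, by 2.2 kcal/mol.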